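`C[C:5]1=[C:1](c2cccnc2)[N:4](C)[C:2](=[O:9])[C:3]1=O`

How high is the barrier for this step, and how far does the number differ from one level of theory to the next?

Start with the drawn ring, which has five members: C1, C5, C3, C2 and N4. C5 carries a methyl group and C1 carries a pyridine ring, with a double bond between those two carbons. N4 carries a methyl group and is bonded to C1 and C2. C2 and C3 are neighbouring carbonyl carbons, and O9 is the oxygen on C2. The reaction as drawn is `C[C:5]1=[C:1](c2cccnc2)[N:4](C)[C:2](=[O:9])[C:3]1=O>>C[C:5](/[C:1](c1cccnc1)=[N:4]/C)=[C:3]=O.[C-:2]#[O+:9]`. As drawn, from left to right, this step is a loss of carbon monoxide from a pyrrole-2,3-dione to an imidoylketene.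

Now read the two sides against each other. N4-C2 breaks and C2-C3 breaks, so C2 and O9 leave the ring as carbon monoxide. N4-C1 rises to a double bond, C3-C5 rises to a double bond, and C5-C1 drops to a single bond. C2-O9 ends as the triple bond of carbon monoxide.

The saddle point and the minima on both sides were optimised at B3LYP-D3(BJ)/def2-SVP, the geometry's own level, and every other level here is a single point on those geometries. Two questions are open. How high is the saddle point at each level? And how far does each single-point barrier stand from the one at the geometry's own level?

Energies are given in electronic energy at B3LYP-D3(BJ)/def2-SVP in the gas phase, unless something else is named, and a barrier is counted from the reactant at its lowest located minimum. The ring reaches the saddle point over a 50.4 kcal/mol barrier in electronic energy above the reactant at its lowest located minimum at B3LYP-D3(BJ)/def2-SVP in the gas phase. The first single point gives a 51.1 kcal/mol barrier in electronic energy above the reactant at its lowest located minimum at B3LYP/def2-SVP//B3LYP-D3(BJ)/def2-SVP in the gas phase. The second single point, with another functional and another basis set, gives a 51.2 kcal/mol barrier in electronic energy above the reactant at its lowest located minimum at ωB97X-D/def2-TZVP//B3LYP-D3(BJ)/def2-SVP in the gas phase.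

What about the two sides as separate molecules? For the ring against the imidoylketene and carbon monoxide, the calculation arrives at a reaction energy of 42.5 kcal/mol in electronic energy between the separate, relaxed molecules of the two sides at B3LYP-D3(BJ)/def2-SVP in the gas phase. The first single point yields a reaction energy of 38.7 kcal/mol in electronic energy between the separate, relaxed molecules of the two sides at B3LYP/def2-SVP//B3LYP-D3(BJ)/def2-SVP in the gas phase. The second one yields a reaction energy of 35.8 kcal/mol in electronic energy between the separate, relaxed molecules of the two sides at ωB97X-D/def2-TZVP//B3LYP-D3(BJ)/def2-SVP in the gas phase.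

Now back to the barrier, and to the second question. In electronic energy in the gas phase, the change from B3LYP-D3(BJ)/def2-SVP to B3LYP/def2-SVP//B3LYP-D3(BJ)/def2-SVP moves the barrier, counted from the reactant at its lowest located minimum, by 0.7 kcal/mol, which counts as about the same. In electronic energy in the gas phase, the change from B3LYP-D3(BJ)/def2-SVP to ωB97X-D/def2-TZVP//B3LYP-D3(BJ)/def2-SVP moves the barrier, counted from the reactant at its lowest located minimum, by 0.8 kcal/mol, which counts as about the same.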